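Two alkenes meet the same dipole, `C=[O+][O-]`. One is `[CH2:3]=[C:8](C)c1ccccc1`, the other `[CH2:3]=[C:8](C)OC`. In both, C3 is a methylene end and C8 carries a methyl group. The one change sits on C8, an atom that gains a bond: the phenyl member has a phenyl group there, the methoxy member a methoxy group. The phenyl reaction as drawn is `[CH2:6]=[O+:4][O-:5].C[C:8](c1ccccc1)=[CH2:3]>>C[C@:8]1(c2ccccc2)[CH2:6][O:4][O:5][CH2:3]1`. C6-C8 and O5-C3 are the two new bonds. The drawn product is a five-membered ring with two adjacent oxygens.

What would the structures lead one to expect of this change? The forecaster expected a partial positive charge on C8 at the transition state, with O5 reaching for C3. A methoxy group on C8 should feed that charge directly from an oxygen lone pair. A phenyl group should help as well, but it would do so more weakly. It would also have to twist and give up part of its conjugation as C8 pyramidalizes. The forecaster concluded that the methoxy member would have the lower barrier. It guessed a size for the gap as well.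

Barriers are counted from the separated molecules; unless something else is named they are given in electronic energy, in the gas phase, at ωB97M-V/def2-TZVP//B3LYP-D3(BJ)/def2-SVP. The blind forecast that the methoxy member would have the lower barrier does not hold: the barrier in electronic energy above the separated molecules at ωB97M-V/def2-TZVP//B3LYP-D3(BJ)/def2-SVP in the gas phase for the methoxy member, 3.4 kcal/mol, is higher than that for the phenyl member, -2.8 kcal/mol. On the size of the gap, the blind forecast of 2.5 kcal/mol for the gap by which the methoxy member would lie below the other, both barriers taken in electronic energy above the separated molecules at ωB97M-V/def2-TZVP//B3LYP-D3(BJ)/def2-SVP in the gas phase, came out 8.7 kcal/mol too large.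

What does the change on C8 do to the barrier, then? Set side by side, the barrier in electronic energy above the separated molecules at ωB97M-V/def2-TZVP//B3LYP-D3(BJ)/def2-SVP in the gas phase of the methoxy member lies 6.2 kcal/mol above that of the phenyl member.

Which bond should be asked about next at the two transition states? The group stands on C8, and the bond reaching that atom is C6-C8. Here by bond order is meant the Wiberg bond order in the IAO basis, at B3LYP-D3(BJ)/def2-SVP. For this bond, the share of its change in bond order that C6-C8 has made at the transition state of the phenyl member, 19%, is smaller than that at the transition state of the methoxy member, 29%.

And the other new bond, O5-C3? The two members are about the same in the share of its change in bond order that O5-C3 has made and the synchronicity, all at the transition state. O5-C3 and C6-C8 are about equally far along at the transition state of the phenyl member.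

How do the two bonds stand when averaged? The mean share of their change in bond order that the two forming bonds have made at the transition state of the phenyl member, 20%, is smaller than that at the transition state of the methoxy member, 27%. On the position along the path, the transition state is early in both members.

Where does the step end? The reaction energy in electronic energy between the separate, relaxed molecules of the two sides at ωB97M-V/def2-TZVP//B3LYP-D3(BJ)/def2-SVP in the gas phase for the methoxy member, -63.0 kcal/mol, is higher than that for the phenyl member, -67.5 kcal/mol.

A last look goes to the two barriers on the geometries' own terms. The barrier in electronic energy above the separated molecules at B3LYP-D3(BJ)/def2-SVP in the gas phase for the phenyl member, -6.3 kcal/mol, is lower than that for the methoxy member, -0.7 kcal/mol.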